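Two new bonds have to be made in `C[C:9]#[N+:2][S-:1].CC[C:7]#[C:3]C(=O)OC>>CC[c:7]1[s:1][n:2][c:9](C)[c:3]1C(=O)OC`: C9-C3 and S1-C7. Nothing is broken outright. C9-N2 and C3-C7 are triple bonds on the left and ring bonds on the right. Reading the drawing the way a synthetic chemist reads a scheme, N2 carries the plus charge and S1 the minus charge, while C9 brings the methyl group, C7 the ethyl group and C3 the ester group. S1, N2, C9, C3 and C7 end up in one five-membered ring.

As drawn, from left to right, this step is a 1,3-dipolar cycloaddition of a nitrile sulfide to an alkyne.

The saddle point of this step and the minima on both sides were optimised at B3LYP-D3(BJ)/def2-SVP, and every other level here is a single point on those geometries. For someone planning this ring, two things are open. How high is the barrier at each level? And how far does each figure stand from the one at the geometry's own level?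

One note for the figures: what follows is electronic energy at B3LYP-D3(BJ)/def2-SVP in the gas phase wherever nothing else is named, with each barrier counted from the separated molecules. Our starting figure is a barrier in electronic energy above the separated molecules at B3LYP-D3(BJ)/def2-SVP in the gas phase that comes to 3.0 kcal/mol. The next entry in the series is a barrier in electronic energy above the separated molecules at B3LYP-D3(BJ)/def2-TZVP//B3LYP-D3(BJ)/def2-SVP in the gas phase that comes to 5.5 kcal/mol. Then comes a barrier in electronic energy above the separated molecules at PBE0-D3(BJ)/def2-SVP//B3LYP-D3(BJ)/def2-SVP in the gas phase that comes to 2.5 kcal/mol. The last two entries share a functional name. One of that pair is a barrier in electronic energy above the separated molecules at M06-2X/6-31G(d)//B3LYP-D3(BJ)/def2-SVP in the gas phase that comes to 7.3 kcal/mol. The other is a barrier in electronic energy above the separated molecules at M06-2X/6-311+G(d,p)//B3LYP-D3(BJ)/def2-SVP in the gas phase that comes to 7.6 kcal/mol.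

Now the other end of the step, the ring product set against the two starting molecules. Here the calculation arrives at a -84.9 kcal/mol reaction energy in electronic energy between the separate, relaxed molecules of the two sides at B3LYP-D3(BJ)/def2-SVP in the gas phase. The next single point brings a -80.6 kcal/mol reaction energy in electronic energy between the separate, relaxed molecules of the two sides at B3LYP-D3(BJ)/def2-TZVP//B3LYP-D3(BJ)/def2-SVP in the gas phase. Then there is a -94.7 kcal/mol reaction energy in electronic energy between the separate, relaxed molecules of the two sides at PBE0-D3(BJ)/def2-SVP//B3LYP-D3(BJ)/def2-SVP in the gas phase. The closing pair opens with a -86.8 kcal/mol reaction energy in electronic energy between the separate, relaxed molecules of the two sides at M06-2X/6-31G(d)//B3LYP-D3(BJ)/def2-SVP in the gas phase. Its second member brings a -82.8 kcal/mol reaction energy in electronic energy between the separate, relaxed molecules of the two sides at M06-2X/6-311+G(d,p)//B3LYP-D3(BJ)/def2-SVP in the gas phase.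

That leaves the second question, the gap from the geometry's own level, taken in the order of the barriers above. First, set against B3LYP-D3(BJ)/def2-SVP, B3LYP-D3(BJ)/def2-TZVP//B3LYP-D3(BJ)/def2-SVP raises the barrier, counted from the separated molecules, by 2.6 kcal/mol, both in electronic energy in the gas phase. Next in line, set against B3LYP-D3(BJ)/def2-SVP, PBE0-D3(BJ)/def2-SVP//B3LYP-D3(BJ)/def2-SVP moves the barrier, counted from the separated molecules, by 0.4 kcal/mol, which counts as about the same, both in electronic energy in the gas phase. For the third entry, set against B3LYP-D3(BJ)/def2-SVP, M06-2X/6-31G(d)//B3LYP-D3(BJ)/def2-SVP raises the barrier, counted from the separated molecules, by 4.3 kcal/mol, both in electronic energy in the gas phase. Finally, set against B3LYP-D3(BJ)/def2-SVP, M06-2X/6-311+G(d,p)//B3LYP-D3(BJ)/def2-SVP raises the barrier, counted from the separated molecules, by 4.7 kcal/mol, both in electronic energy in the gas phase.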